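How far have the bonds of this step changed at its transition state, and how high does that transition state lie?

The reaction as drawn is `CCCCCC[C@@H]1[C@H]2C=C[C@H]3C(C(=O)O)=C[C@@H]([OH:6])[C@@H]4C[C@@H]1[C@@H]2[C@H]43.CN(C)c1cc[n+:2]([C:1](C)=O)cc1.CC(=O)[O-:3]>>CCCCCC[C@@H]1[C@H]2C=C[C@H]3C(C(=O)O)=C[C@@H]([O:6][C:1](C)=O)[C@@H]4C[C@@H]1[C@@H]2[C@H]43.CC(=O)[OH:3].CN(C)c1cc[n:2]cc1`.

The step is an acyl transfer from an acyl pyridinium ion to an alcohol, with a carboxylate taking the proton.

Which bonds change? O6-C1 and H6-O3 form; C1-N2 and O6-H6 break.

Which groups stand at the reacting atoms? O6 is the hydroxyl oxygen of the substrate and carries H6. Its ring carbon is joined to one carbon of a ring double bond, and the other carbon of that double bond bears the carboxylic acid group. C1 is the acetyl carbon: it bears a methyl group and a carbonyl oxygen, and it is bonded to N2, the positively charged ring nitrogen of the acetyl dimethylaminopyridinium. The dimethylamino group stands on the ring carbon opposite N2. O3 is the negatively charged oxygen of the acetate.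

Two things are open. Does N2 keep its hold on C1 while O6 draws near? And does H6 sit nearer O6 or O3 at the saddle point?

How close do O6 and C1 stand at the saddle point, and how much has C1-N2 stretched? The optimised structure shows an O6-C1 separation of 2.03 Å in the transition structure, beside a C1-N2 length of 1.53 Å at the transition state. The reactant side has C1-N2 measuring 1.48 Å at the start of the path. The product side has O6-C1 measuring 1.37 Å at the path's product end.

Where does H6 stand between its two oxygens? The same structure gives an O6-H6 separation of 1.17 Å at the saddle point and an H6-O3 distance of 1.25 Å at the saddle point. The reactant side has O6-H6 measuring 1.00 Å at the start of the path, and the product side has an H6-O3 separation of 0.98 Å at the end of the path.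

How much bonding do these contacts carry? Here, the bond orders are of Wiberg's kind, from GFN2-xTB. On the forming side stand O6-C1 with a bond order of 0.27 at the saddle point and H6-O3 with a bond order of 0.38. On the breaking side stand C1-N2 with a bond order of 0.83 and O6-H6 with a bond order of 0.45.

How high is the transition state? The source of the energies and structures is a neural network potential named OrbMol v2. The potential was fitted to ωB97M-V/def2-TZVPD. Electronic energies were corrected by a small network taught on like steps at the potential's target DFT level. Throughout, values are gas-phase electronic energy, measured from the path's first minimum; at the start of the path the molecules lie together as a single complex. The step has a barrier of 4.3 kcal/mol. One arrangement and conformer of the partners was followed, and a lower one is not ruled out.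

Where does the step finish? It closes with a reaction energy that comes to -18.7 kcal/mol between the minima at either end, with the products together as one complex. The electronic energies hold no zero-point energy, while a hydrogen moves in this step. The path ends with the pyridine off the carbon, and a shallow adduct in between cannot be ruled out at the reference level.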